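I start with what the drawing gives me. The reaction is `C/[N+:7]([CH2-:8])=[CH:6]\c1ccc(F)cc1.C[C:1]#[CH:4]>>C[N:7]1[CH2:8][C:1](C)=[CH:4][C@H:6]1c1ccc(F)cc1`. The 4-fluorophenyl ring sits on C6, and C6 is a reacting atom. C8 carries two hydrogens and nothing else. N7 carries a methyl group. In the alkyne, `[CH:4]#[C:1]C`, C1 bears a methyl group and C4 bears a hydrogen. The second member swaps the ring for an isopropyl group on that same atom: `[CH2-]/[N+](C)=C/C(C)C`. I note that the change stands directly on an atom that gains a bond.

Now I count the bonds. C6-C4 forms. C8-C1 forms. N7, C8, C1, C4 and C6 close a ring of five atoms in the product, and C1 and C4 share a double bond there, while C6-N7 drops from a double to a single bond. That settles the drawing, and I move on.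

What would one look for from the structures alone? The forecaster reasoned that the aryl ring was conjugated with the pi system of the ylide. It reasoned that a part of this delocalization would be given up as C6 bent toward a tetrahedral ring carbon. The forecaster judged that the isopropyl group offered no such conjugation. That ylide should be less stabilized, and its terminus should be more reactive. The forecaster expected the isopropyl member to have the lower barrier.

What follows is electronic energy at ωB97M-V/def2-TZVP on geometries from B3LYP-D3(BJ)/def2-SVP in the gas phase, with each barrier counted from the separated molecules, wherever nothing else is named. The blind forecast that the isopropyl member would have the lower barrier does not hold: the barrier in electronic energy above the separated molecules at ωB97M-V/def2-TZVP//B3LYP-D3(BJ)/def2-SVP in the gas phase for the 4-fluorophenyl member, 0.8 kcal/mol, and that for the isopropyl member, -0.2 kcal/mol, are about the same. Going from one member to the other, the barrier in electronic energy above the separated molecules at ωB97M-V/def2-TZVP//B3LYP-D3(BJ)/def2-SVP in the gas phase of the isopropyl member and that of the 4-fluorophenyl member lie 1.0 kcal/mol apart, which counts as about the same.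

I turn to the transition states now, one bond at a time. The varied group stands on C6. The bond I ask about next is C6-C4, and I read it beside its partner C8-C1. Bond orders are Wiberg bond orders in the IAO basis, at B3LYP-D3(BJ)/def2-SVP. C8-C1 and C6-C4 are about equally far along at the transition state of the 4-fluorophenyl member. I take the other member in the same way: C8-C1 and C6-C4 are about equally far along at the transition state of the isopropyl member.

Where along the path do the two saddle points sit? The transition state is early in both members. I set the bond measures of the two members next to each other: the two members are about the same in the mean share of their change in bond order that the two forming bonds have made, the share of its change in bond order that C6-C4 has made, the share of its change in bond order that C8-C1 has made and the synchronicity, all at the transition state.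

Where does the step end? The reaction energy in electronic energy between the separate, relaxed molecules of the two sides at ωB97M-V/def2-TZVP//B3LYP-D3(BJ)/def2-SVP in the gas phase for the isopropyl member, -91.9 kcal/mol, is lower than that for the 4-fluorophenyl member, -88.5 kcal/mol.

I look at the two barriers one last time, on the energies of the geometry's own method: the barrier in electronic energy above the separated molecules at B3LYP-D3(BJ)/def2-SVP in the gas phase for the 4-fluorophenyl member, -0.5 kcal/mol, is higher than that for the isopropyl member, -2.3 kcal/mol.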